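The reactant `O=C(c1cccc([C:1]2=[CH:8][C:7](=[O:4])[C:10](=[O:6])[O:3]2)c1)C(F)(F)F` is built on a five-membered ring of C1, C8, C7, C10 and O3. C1 carries an aryl substituent, a benzene ring that bears, meta to C1, a carbonyl group with a trifluoromethyl group on it. C1 is also bonded to the ring oxygen O3 and, by a double bond, to C8. C8 carries one hydrogen and no other substituent. C7 and C10 are adjacent carbonyl carbons, C7 with its oxygen O4 and C10 with its oxygen O6, and C10 is the ring atom between C7 and O3. The reaction as drawn is `O=C(c1cccc([C:1]2=[CH:8][C:7](=[O:4])[C:10](=[O:6])[O:3]2)c1)C(F)(F)F>>O=C(c1cccc([C:1]([CH:8]=[C:7]=[O:4])=[O:3])c1)C(F)(F)F.[C-:10]#[O+:6]`. As drawn, from left to right, this step is a loss of carbon monoxide from a furan-2,3-dione to an alpha-oxoketene.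

One molecule becomes two. Two bonds break, O3-C10 and C10-C7, both at C10, and the ring opens with them. C10 and O6 leave as carbon monoxide, `[C-:10]#[O+:6]`, in which C10-O6 is drawn as a triple bond with a formal negative charge on C10 and a formal positive charge on O6. What is new in the open chain `[O:4]=[C:7]=[CH:8][C:1](=[O:3])c1cccc(C(=O)C(F)(F)F)c1` is a ketone and a ketene. O3-C1 rises to a double bond, and O3 is now the ketone oxygen on C1. C8-C1 drops to a single bond, and C7-C8 rises to a double bond. O4 is drawn double to C7 on both sides of the arrow. C8 keeps its hydrogen, and C1 keeps its aryl substituent, in which no bond changes.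

Counted from the reactant at its lowest located minimum: electronic energies, gas phase, geometries from B3LYP-D3(BJ)/def2-SVP throughout. 27.3 kcal/mol at B3LYP-D3(BJ)/def2-SVP, 27.2 kcal/mol at ωB97M-V/def2-TZVP: this step's barrier moves by -0.1 kcal/mol between the two. In its class, 219 steps computed alike, the same change comes to -0.5 kcal/mol in the median and to between -2.4 kcal/mol and +0.3 kcal/mol in eight of ten: this step lies inside that span. A small median move, -0.5 kcal/mol: on a next step of this class computed alike allow for 1.9 kcal/mol around the barrier at B3LYP-D3(BJ)/def2-SVP with the median added: so near the sum came to the barrier at ωB97M-V/def2-TZVP in eight of ten or more of these steps. Held against this step: the sum, 26.8 kcal/mol, lies 0.4 kcal/mol from the barrier at ωB97M-V/def2-TZVP, 27.2 kcal/mol: inside the allowance.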